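Two bonds have to be made in `COC(OC)[C:9]#[N+:2][S-:8].C[C:6]#[C:4]C(F)F>>COC(OC)[c:9]1[n:2][s:8][c:4](C(F)F)[c:6]1C`: C9-C6 and S8-C4. Of bonds to break there are none as drawn, and no atom leaves either partner. C9-N2 and C6-C4 remain in place, each drawn as a triple bond on the left and as a ring bond on the right.

Which atoms stand ready for those bonds? One reactant, `COC([C:9]#[N+:2][S-:8])OC`, is a nitrile sulfide. C9 is triple-bonded to N2, which bears the formal positive charge, and N2 is joined to S8, which bears the formal negative charge. C9 also carries a dimethoxymethyl group, a carbon with two methoxy groups and one hydrogen. The ends of the chain are C9 and S8, and N2 in the middle receives no new bond.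

What does the other partner offer? The other reactant, `C[C:6]#[C:4]C(F)F`, is an alkyne with two different ends: C6 carries a methyl group and C4 carries a difluoromethyl group.

Which end meets which? The product as drawn holds a five-membered ring, an isothiazole. In `COC(OC)[c:9]1[n:2][s:8][c:4](C(F)F)[c:6]1C` C9 is bonded to the methyl-bearing C6, and S8 is bonded to the difluoromethyl-bearing C4. Reading around the ring gives C9, N2, S8, C4, C6 and back to C9. The sulfur atom S8 is bonded to both N2 and C4, and C9 is bonded to N2, C6 and the dimethoxymethyl carbon. The product is drawn with no formal charges.

How high is the saddle point between the complex of the two partners and this ring?

No structure was relaxed in a solvent: each number there rests on single points at the gas-phase geometries and is set against the gas phase; energies are electronic, at B3LYP-D3(BJ)/def2-SVP, the barrier counted from the complex of the two partners; 0.5 kcal/mol or less counts as about the same. The calculation finds a barrier of 16.1 kcal/mol in the gas phase for the closure of the ring.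

The conductor-like model raises the barrier by 0.4 kcal/mol in acetonitrile and raises it by 0.2 kcal/mol in toluene: both count as about the same as in the gas phase. SMD raises the barrier by 0.9 kcal/mol in acetonitrile and raises it by 0.9 kcal/mol in toluene. For toluene SMD leaves the barrier 0.7 kcal/mol above the conductor-like model's, the larger of the two gaps between the models.

By charge is meant the IAO charge. The labelled atoms as drawn are C9, N2 and S8 of the nitrile sulfide and C6 and C4 of the alkyne: C9-C6 and S8-C4 are the new bonds at them, and C9-N2 and C6-C4 are the triple bonds of the reactants that stand as ring bonds in the product. Signs aside, the labelled atoms bear about as much charge at the transition state as at the reactant end of the path. Of every 100 steps computed alike whose labelled atoms bear about as much charge, signs aside, at the transition state, acetonitrile in the conductor-like model lowers the barrier in 48, leaves it about the same in 35 and raises it in 17: this step is one of the 35 with about the same barrier; in SMD acetonitrile raises this step's barrier.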